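Which bonds change in the step `C[C:8](c1ccoc1)=[O+:1][BH3-:4]>>C[C@H:8](c1ccoc1)[O:1][BH2:4]`, and how high is its barrier?

The carbon C8 carries a methyl group and a furan ring, and a double bond joins it to O1. The furan ring has five ring atoms, four carbons and one oxygen, and it is attached through a ring carbon that is one atom removed from the ring oxygen. C8 bears no hydrogen in the reactant and has three neighbours. O1 carries a formal positive charge and is bonded to C8 and to B4. B4 carries a formal negative charge and bears three hydrogens: H4 and two unlabelled ones. Counted along the bonds of the reactant, the way from H4 to C8 runs through B4 and O1.

As drawn, from left to right, this step is a hydride shift from boron to carbon in the Lewis adduct of a borane and a carbonyl compound.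

Between the two sides, one bond forms and one breaks. B4-H4 breaks. H4-C8 is the new bond. C8-O1 drops to a single bond. B4-O1 is drawn as a single bond on both sides. The two unnamed hydrogens stay on B4, and the methyl group and the furan ring stay on C8; none of their bonds stands among those that change.

The product, `[BH2:4][O:1][C@H:8](C)c1ccoc1`, is neutral as drawn. C8 now bears the former H4 and has four different groups, the former H4, the methyl group, the furan ring and O1, with one configuration drawn at this new stereocentre. O1 bears no formal charge and links C8 to B4, which now bears two hydrogens.

Both barriers are electronic energies in the gas phase, counted from the reactant at its lowest located minimum, on geometries from B3LYP-D3(BJ)/def2-SVP. At B3LYP-D3(BJ)/def2-SVP this step's barrier is 17.2 kcal/mol, at B3LYP-D3(BJ)/def2-TZVP 16.3 kcal/mol: a move by -0.9 kcal/mol. Eight of ten of the 151 steps of its class computed alike show a move between -1.3 kcal/mol and -0.3 kcal/mol, with a median of -0.8 kcal/mol: this step lies inside that span. For a next step of this class computed alike: add the class's median to the barrier at B3LYP-D3(BJ)/def2-SVP and allow for 0.5 kcal/mol: in eight of ten or more of these steps the sum lay that near the barrier at B3LYP-D3(BJ)/def2-TZVP. This step's own sum, 16.4 kcal/mol, misses its barrier at B3LYP-D3(BJ)/def2-TZVP by 0.1 kcal/mol: within the allowance; taken as it is, the barrier at B3LYP-D3(BJ)/def2-SVP misses that at B3LYP-D3(BJ)/def2-TZVP by 0.9 kcal/mol; this step is itself among the 151 steps counted.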